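`CC[C:7](=[CH2:5])[CH:9]=[O:1].C1C[CH:8]=[CH:4]1>>CC[C:7]1=[CH:9][O:1][C@H:8]2CC[C@H:4]2[CH2:5]1`

`Cl[C:7](=[CH2:5])[CH:9]=[O:1].C1C[CH:8]=[CH:4]1>>Cl[C:7]1=[CH:9][O:1][C@@H:8]2CC[C@@H:4]2[CH2:5]1`

The two reactions drawn here belong to one class: read from left to right, each is a hetero-Diels-Alder reaction of a heterodiene with an alkene.

The one change between the two drawings is the group on C7: an ethyl group in the ethyl member, a chlorine atom in the chloro member. In each member the heterodiene is a small unsaturated aldehyde, its reacting chain running from the methylene end C5 through C7 and the aldehyde carbon C9 to the carbonyl oxygen O1. The alkene in both is cyclobutene, with its ring double bond between C4 and C8. The same two bonds are made in both reactions: C5-C4 forms between the methylene end and one alkene carbon, and O1-C8 forms between the oxygen and the other. No atom leaves, and no single bond breaks. C5-C7 drops to a single bond, C9-O1 drops to a single bond, C4-C8 drops to a single bond, and C7-C9 rises to a double bond. The changed group sits on C7, an inner carbon of the heterodiene. C7 takes on no new partner and parts from none, and it stands next to C5, where a new bond forms. Each product is a six-membered ring of C7, C9, O1, C8, C4 and C5, fused at C4 and C8 to the four-membered ring left from cyclobutene, with the ethyl group or the chlorine atom still on C7.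

One set of geometries, from B3LYP-D3(BJ)/def2-SVP, serves both kinds of energy, and the harmonic frequencies come from there too; a gap is called only where it is larger than 1.0 kcal/mol; for either member a barrier is the height above the separated molecules; every barrier below is computed at B3LYP-D3(BJ)/def2-SVP in the gas phase; the free energies are for 298.15 K, each molecule taken as an ideal gas at 1 atm; from two separated molecules a barrier in free energy also counts the free motion that is lost when the two move as one at the saddle point, which the electronic energy leaves out. Each member's transition state is the exo one; the endo paths are not compared here.

The ethyl member's barrier stands at 17.0 kcal/mol and the chloro member's at 12.9 kcal/mol in electronic energy; the gap is 4.1 kcal/mol, and the lower barrier is the chloro member's.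

In free energy the barrier is 31.0 kcal/mol for the ethyl member and 27.2 kcal/mol for the chloro member; the chloro member's is the lower by 3.8 kcal/mol.

The change from electronic energy to free energy moves the ethyl member's barrier by +14.0 kcal/mol and the chloro member's by +14.3 kcal/mol; the gap between the two, counted as the chloro member's barrier less the ethyl member's, changes from -4.1 kcal/mol to -3.8 kcal/mol, by 0.3 kcal/mol.

Among 110 counted pairs that 138 reactions of the class form, by size, the median move is 14.5 kcal/mol for a barrier and 0.2 kcal/mol for a gap, and eight gaps of ten move by 0.4 kcal/mol or less; counted over the 65 pairs whose gap is called in electronic energy: the same order in free energy in 64, the other order in none, too close to call in 1; this pair is one of those counted.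

With a further pair of the class in view, the gap in electronic energy stands for the gap in free energy, give or take 0.4 kcal/mol in eight cases of ten; against a gap's 0.2 kcal/mol, a barrier's own median move is 14.5 kcal/mol: twice as much or more; these numbers leave aside how near the harmonic treatment comes to the truth.

With 0.3 kcal/mol, the move of this pair's gap lies within the allowance of 0.4 kcal/mol; the pair's order holds: the chloro member has the lower barrier in electronic energy and in free energy.

How often such an estimate holds was counted on some computed cases of the class; for further cases it may hold less often.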